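Notes to self, starting with what sits at the reacting atoms of `CS[C:1]([O:2][C:9](C)(C)[CH:5]=[CH2:6])=[S:3]`. C1 carries the methylsulfanyl group, a double bond to S3 and a single bond to O2. O2 leads on to C9, which bears two methyl groups and the alkene carbon C5. C5 has one hydrogen and a double bond to the terminal methylene carbon C6. The other side of the arrow is `CS[C:1](=[O:2])[S:3][CH2:6][CH:5]=[C:9](C)C`. The step drawn here, read from left to right, is a concerted [3,3] rearrangement of an O-allylic thiono compound to the S-allylic thiolo compound. Two bonds are at stake as drawn: S3-C6 forms and O2-C9 breaks. Alongside them, C1-O2 rises to a double bond, S3-C1 drops to a single bond, C9-C5 rises to a double bond, and C5-C6 drops to a single bond. At the saddle point, S3, C1, O2, C9, C5 and C6 make up the ring of six reacting atoms, a chair. In the product, C1 is a carbonyl carbon holding both sulfur atoms, S3 bears the methylene carbon C6, and C9 is an alkene carbon with the two methyl groups. Gas phase, electronic energies, barriers from the reactant at its lowest located minimum; the geometries come from B3LYP-D3(BJ)/def2-SVP. From M06-2X/def2-TZVP to ωB97M-V/def2-TZVP this step's barrier goes from 25.3 kcal/mol to 24.1 kcal/mol: by -1.2 kcal/mol. In its class, 201 steps computed alike, the same change comes to -1.1 kcal/mol in the median and to between -1.5 kcal/mol and -0.6 kcal/mol in eight of ten: this step lies inside that span. Take the barrier at M06-2X/def2-TZVP of a next step computed alike and add the median of its class; the barrier at ωB97M-V/def2-TZVP should lie within 0.5 kcal/mol of that: it held in eight of ten or more of these steps. Left as it stands, this step's 25.3 kcal/mol at M06-2X/def2-TZVP lies 1.2 kcal/mol from its barrier at ωB97M-V/def2-TZVP; with the median added the sum reads 24.2 kcal/mol and misses by 0.1 kcal/mol: within the allowance. This step belongs to the 201 steps counted.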